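`COC[C:1](/[CH:8]=[N:2]/C)=[CH:4]/[O:7][SiH:6](C)C`

N2-Si6 forms in this step. O7-Si6 breaks in the same step. Drawn out, the reaction is `COC[C:1](/[CH:8]=[N:2]/C)=[CH:4]/[O:7][SiH:6](C)C>>COC/[C:1](=[CH:8]/[N:2](C)[SiH:6](C)C)[CH:4]=[O:7]`. As drawn, from left to right, this step is a 1,5-shift of a silyl group from oxygen to nitrogen.

The molecule on the left is a silyl enol ether that also carries an imine. C1 is double-bonded to C4, and C4 bears one hydrogen and O7. O7 is bonded to Si6, the silicon that carries one hydrogen and two methyl groups. C1 has two further neighbours: a methoxymethyl group and C8. C8 bears one hydrogen and is double-bonded to N2, and N2 carries a methyl group and has no bond to silicon.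

The molecule on the right is an aldehyde and an enamine in one, with silicon on the enamine nitrogen. The silyl group passes from O7 to N2, which is now bonded to C8, its methyl group and Si6. O7 has C4 as its only neighbour and is the aldehyde oxygen. C4-O7 rises to a double bond, and C1-C4 drops to a single bond. C8-C1 rises to a double bond, and N2-C8 drops to a single bond.

The comparison is of electronic energies in the gas phase; both levels are run on one set of geometries, from B3LYP-D3(BJ)/def2-SVP; reaction energies are differences between the reactant and the product, each at its lowest located minimum. The reaction energy of this step is 2.4 kcal/mol at M06-2X/def2-TZVP, 1.0 kcal/mol at ωB97M-V/def2-TZVP: a shift of -1.4 kcal/mol. Within the class, over 66 counted steps, the same change of level shifts the reaction energy by -1.4 kcal/mol in the median, by -2.1 kcal/mol to -0.7 kcal/mol in eight of ten; this step, one of those counted, lies inside that span. For a further step of this class, the reaction energy at ωB97M-V/def2-TZVP is estimated as the one at M06-2X/def2-TZVP less 1.4 kcal/mol, allowing 0.7 kcal/mol (how far the span above reaches from its median); the margin tells how well the one level can stand in for the other in this class, not how accurate either is. Worked on this step, 2.4 kcal/mol less 1.4 kcal/mol makes 1.0 kcal/mol: the value at ωB97M-V/def2-TZVP, to the tenth.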